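The question is which bonds change in the reaction `C[C:8](=[O:4])[C:5](C1CCC1)=[C:3]=[O:1].C[C:6]#[C:7]C>>C[c:8]1[o:4][c:6](C)[c:7](C)[c:3](=[O:1])[c:5]1C1CCC1` and how high the barrier of this step is.

Two bonds have to be made, O4-C6 and C3-C7, and no bond breaks outright. Every other change is a change of bond order, and the structures show where each one falls.

In `C[C:8](=[O:4])[C:5](=[C:3]=[O:1])C1CCC1`, O4 is the oxygen of the acetyl group: it is double-bonded to C8, and C8 carries a methyl group and is joined to C5. C5 carries the cyclobutyl group and is double-bonded to C3, and C3 is double-bonded in turn to O1, so C3 is the middle carbon of a ketene unit. O4, C8, C5 and C3 thus form a chain of four atoms with an open position at each end. In `C[C:6]#[C:7]C`, C6 and C7 are joined by a triple bond and each carries a methyl group, so the alkyne offers two atoms.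

O4 bonds to C6 and C3 bonds to C7, so the chain and the alkyne close up. The product `C[c:6]1[o:4][c:8](C)[c:5](C2CCC2)[c:3](=[O:1])[c:7]1C` has a six-membered ring with O4 as its one ring oxygen and C3 as its carbonyl carbon.

Counting neighbours gives the same account. O4 goes from one neighbour to two, C3 from two to three, and C6 and C7 from two to three each, while C8 and C5 keep three. O4-C8 drops to a single bond, C8-C5 rises to a double bond, and C5-C3 drops to a single bond. C6-C7 drops to a double bond. No hydrogen moves, and the methyl groups and the cyclobutyl group stay on their carbons. Every atom of the two reactants ends up in the product.

What does this reorganisation cost in energy?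

Energies are electronic, at B3LYP-D3(BJ)/def2-SVP; the barrier is counted from the complex of the two partners; each number in a solvent rests on single points at the gas-phase geometries and is set against the gas phase; 0.5 kcal/mol or less counts as about the same. The calculation gives a barrier of 21.7 kcal/mol in the gas phase for this step. In acetonitrile the conductor-like model raises the barrier by 0.8 kcal/mol and SMD raises it by 1.0 kcal/mol. In toluene the conductor-like model raises the barrier by 0.4 kcal/mol and SMD raises it by 0.3 kcal/mol: both count as about the same as in the gas phase. In the conductor-like model the barrier comes out about the same in acetonitrile and in toluene: 0.4 kcal/mol apart. Charges are IAO charges. The labelled atoms are the oxygens O1 and O4 and the carbons C3, C5, C6, C7 and C8; at them O4-C6 and C3-C7 form, O4-C8 and C5-C3 drop to single bonds, C6-C7 drops to a double bond, C8-C5 rises to a double bond, and C3-O1 is drawn double on both sides. Signs aside, the labelled atoms bear about as much charge at the transition state as at the reactant end of the path. In every 100 steps computed alike whose labelled atoms bear about as much charge, signs aside, at the transition state, acetonitrile in the conductor-like model lowers the barrier in 46, raises it in 18 and leaves it about the same in 36: this step belongs to the 18 with the higher barrier; in SMD acetonitrile raises this step's barrier.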